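`COC(=O)c1[nH:4][c:1](=[O:7])c2c(n(-c3ccccc3)nc2)n1.[OH2:9]`

Notes to self on this one. In the drawing, C1 carries the carbonyl oxygen O7 and sits next to N4, which carries H4. The other ring neighbour of N4 is the carbon with the methyl ester group. The other neighbour of C1 is a fusion carbon of the five-membered ring, and that ring has two adjacent nitrogens, one of them with a phenyl group. The water brings O9 and H9. The whole thing as drawn: `COC(=O)c1[nH:4][c:1](=[O:7])c2c(n(-c3ccccc3)nc2)n1.[OH2:9]>>O=C(OC)c1[n:4][c:1]([OH:7])c2cnn(-c3ccccc3)c2n1.[OH2:9]`.

O7-H9 and H4-O9 form. N4-H4 and H9-O9 break. C1-O7 turns into a single bond. The drawing shows a proton shift from a nitrogen to the oxygen of the carbonyl group beside it, with water carrying the proton.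

The forecaster was shown the drawings, the changing bonds, the method and the questions, but no number. From these structures one would expect a single saddle point in the gas phase, with both protons in flight. The forecaster reasoned that the water bridge would allow nearly linear transfers and that this would cut the cost of the shift. It argued that the ester group and the electron-poor fused ring would make the proton on N4 more acidic, which should help it leave. The forecaster expected the same pull to make the carbonyl oxygen less basic, so the two effects should partly offset each other. Loss of zero-point energy in the two stretching modes should lower the barrier as well. The tightened ring should cost little extra free energy. The forecaster judged that the carbonyl oxygen would be a better base than water, so H9 should sit close to O7. The forecaster expected the acidity at N4 to carry H4 toward O9 too, with that new bond longer than a normal hydroxyl bond.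

Now the geometry. In the reactant, the computation yields N4-H4 measuring 1.03 Å at the reactant end and an H9-O9 distance of 0.97 Å at the path's reactant end. The optimised saddle point has O7-H9 of length 1.25 Å and H4-O9 at 1.18 Å and N4-H4 at 1.32 Å and H9-O9 at 1.18 Å. H9 thus lies nearer to O9 than to O7, against the guess that it would sit close to O7. On the product side come an O7-H9 distance of 0.99 Å at the path's end and an H4-O9 distance of 0.98 Å at the end of the path. The blind forecast of 1.24 Å for H4-O9 at the transition state ended up 0.06 Å too long. Turning to the bond that breaks at O9, the guess of 1.25 Å for H9-O9 came out 0.07 Å too long.

How do the bonds look in terms of order? The Wiberg bond orders were taken from GFN2-xTB. The two bonds that form come out with an O7-H9 bond order of 0.36 at the transition state and an H4-O9 bond order of 0.50. The two that break come out with an N4-H4 bond order of 0.36 and an H9-O9 bond order of 0.48. The carbonyl bond comes out with a C1-O7 bond order of 1.40.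

Next, the energies. Counting starts at the complex of the two partners, in gas-phase free energy (298 K and 1 atm, low modes after Grimme). Both geometries and energies stem from OrbMol v2 (a neural network potential). The potential stands in for ωB97M-V/def2-TZVPD. Each electronic energy includes a correction from a small network taught on related steps at the potential's target DFT level. How high is the step? The computed climb comes out as a 13.9 kcal/mol barrier. The blind guess of 14.0 kcal/mol for the barrier was 0.1 kcal/mol too high. Where does the step finish? The calculation returns a 3.8 kcal/mol reaction energy from start to end of the path, with the products still together as one complex. The barrier counts from a single conformer and arrangement of the partners, and a lower one may exist. The correction enters the electronic energy only, and the thermal terms are the potential's own.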